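`C[c:1]1[n:9][n:5][cH:7][n:8][n:10]1.C[Si](C)(C)O[CH:2]=[CH2:4]>>C[Si](C)(C)O[C@@H:2]1[C@:1]2(C)[N:9]=[N:5][C@@H:7]([N:8]=[N:10]2)[CH2:4]1`

`C[c:1]1[n:9][n:5][cH:7][n:8][n:10]1.[CH2:2]=[CH2:4]>>C[C@@:1]12[N:9]=[N:5][C@@H:7]([N:8]=[N:10]1)[CH2:4][CH2:2]2`

The pair shown is made of two reactions of a single class: each time, from left to right as drawn, a Diels-Alder reaction of an azine with an alkene or allene.

The single change between the two reactions stands on C2: the trimethylsiloxy member carries a trimethylsiloxy group there, and the hydrogen member carries a hydrogen atom. On the left-hand side of each reaction stand two molecules. One is the same six-membered azine ring in both members, with four nitrogen atoms and two carbon atoms; C1 bears a methyl group and C7 a hydrogen atom. The other is an alkene whose double bond joins C2 and C4. On the right-hand side of each stands a single bicyclic molecule, in which three bridges of two atoms each join C1 and C7: N9 and N5, N10 and N8, C2 and C4. The right-hand side has two bonds that the left-hand side lacks, C1-C2 and C7-C4, and this holds for both members. Nothing that joins two atoms on the left is gone; what is gone is multiple-bond character. C2-C4 drops to a single bond. In the ring, C1-N9, C1-N10, N5-C7 and N8-C7 each drop to a single bond, while N9-N5 and N10-N8 each rise to a double bond. The trimethylsiloxy group is attached through its oxygen directly to C2, an atom whose bonds change, on both sides of the reaction: on the left C2 is an alkene carbon, and on the right a bridge carbon bonded to C1 and C4. The hydrogen atom of the hydrogen member occupies that same position on C2.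

For both members the reaction energy is taken between the separate, relaxed molecules of the two sides, right-hand side less left-hand side; the four numbers rest on the structures optimised at B3LYP-D3(BJ)/def2-SVP, on which the harmonic frequencies are computed at the same level; lower means further towards the negative; at 1.0 kcal/mol or less apart, two reaction energies are too close to call; the reaction energies compared come from the single level B3LYP-D3(BJ)/def2-SVP, for the gas phase; zero-point correction means adding, for each molecule, the energy that its harmonic vibrations keep at absolute zero.

The trimethylsiloxy member has a reaction energy of -20.7 kcal/mol in electronic energy, the hydrogen member one of -24.9 kcal/mol; the hydrogen member's reaction energy is the lower of the two, by 4.2 kcal/mol.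

For the reaction energy in the zero-point-corrected energy the calculation returns -15.8 kcal/mol for the trimethylsiloxy member and -19.6 kcal/mol for the hydrogen member; the hydrogen member's reaction energy is the lower of the two, by 3.8 kcal/mol.

The hydrogen member's reaction energy less the trimethylsiloxy member's equals the energy of an exchange on paper, in which the hydrogen member's reaction runs forwards and the trimethylsiloxy member's backwards.

As the kind of energy changes, the trimethylsiloxy member's reaction energy shifts by +4.9 kcal/mol, the hydrogen member's by +5.3 kcal/mol; that takes the difference from -4.2 kcal/mol to -3.8 kcal/mol: a change of 0.4 kcal/mol.

The count for this class covers 319 pairs built from 277 reactions: a reaction energy shifts by 4.3 kcal/mol in the median, a difference by 0.3 kcal/mol (sizes only); eight in ten differences change by 0.6 kcal/mol at most; of 233 pairs with a lower member in electronic energy, that member is still the lower in the zero-point-corrected energy in 214, the other one in none, and the call is too close in 19; this pair is one of the pairs counted for the class.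

On a further pair from this class, estimate the difference in the zero-point-corrected energy by the one in electronic energy; eight times out of ten the two lie within 0.6 kcal/mol; in 214 of the 233 ranked pairs the lower member stays the same; one reaction energy alone shifts by 4.3 kcal/mol in the median, at least double the 0.3 kcal/mol of a difference; the accuracy of the harmonic treatment is not what these counts test.

In this pair the difference changes by 0.4 kcal/mol, within the rule's 0.6 kcal/mol; in electronic energy as in the zero-point-corrected energy, the lower reaction energy belongs to the hydrogen member.

How often such an estimate holds was counted on some computed cases of the class; for further cases it may hold less often.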